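The reactant `[CH3:1]/[CH:3]=[C:7](/C)[CH2:6]C` is an open-chain alkene with three carbon groups on its double bond. C7 carries a methyl group and the ethyl group whose methylene carbon is C6. C3 carries one hydrogen and the methyl carbon C1. So both C1 and C6 sit next to the double bond, and each has a hydrogen to give: H1 on C1, H6 on C6. C6 also bears a methyl group, while C1 has only hydrogens besides C3.

The products are the diene `[CH2:1]=[CH:3]/[C:7](C)=[CH:6]\C` and dihydrogen. Comparing the drawings, C1-H1 breaks and C6-H6 breaks, and H6-H1 forms. In the carbon chain C3-C1 rises to a double bond, C3-C7 drops to a single bond, and C7-C6 rises to a double bond. The whole change reads `C/[C:7](=[CH:3]/[CH3:1])[CH2:6]C>>C/[C:7]([CH:3]=[CH2:1])=[CH:6]/C.[H][H]`. At the saddle point the reacting atoms form a ring of six atoms.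

The forecaster reasoned that two strong bonds from carbon to hydrogen are traded for one bond between the hydrogens plus some extra pi bonding. It reasoned that the addition of dihydrogen to the diene has a barrier of its own and that an open chain gets no special help. From these costs it expected the forward barrier. The forecaster thought that the transition state should sit toward the product side, with C1-H1 strongly stretched and the two hydrogens already close. The forecaster judged from those two distances that the breaking of C1-H1 should be further along than the making of H6-H1.

The saddle point and the energies are the RGD1 data set's: electronic energies at B3LYP-D3/TZVP in the gas phase, each side as the set optimised it, each molecule on its own. The set assigned the saddle point to this reaction with a trained classifier and reports no path followed from it at a DFT level. Bond orders (Wiberg, IAO basis) and IAO charges are ours, at B3LYP-D3(BJ)/def2-SVP on the set's geometries.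

The optimised saddle point shows 0.91 Å for H6-H1 and 1.68 Å for C1-H1 and 1.61 Å for C6-H6 at the transition state. For the new bond between the hydrogens, the forecast of 0.98 Å for H6-H1 is 0.07 Å longer than the calculated value and counts as a hit. The forecast of 1.55 Å for C1-H1 is 0.13 Å shorter than the calculated value and counts as a hit. Next comes the question of how far each bond has changed in this one picture. In terms of bond order, C1-H1 has made 66% of its change in bond order, and C6-H6 has made 64% of its change in bond order. Comparing the two breaking bonds: C1-H1 and C6-H6 are about equally far along at the transition state. For the forming bond, H6-H1 has made 58% of its change in bond order at the transition state. The blind forecast that C1-H1 would be further along than H6-H1 at the transition state has the numbers leaning in its favour: the bond orders put C1-H1 ahead, though the lead is not wide enough on every measure for a firm call. As to where the saddle point stands between the two sides, the transition state is late.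

Now the energies. The calculation finds a barrier of 67.6 kcal/mol above the reactant. On that height, the blind forecast of 72.0 kcal/mol for the barrier lies 4.4 kcal/mol over the calculated value. The two sides differ by a reaction energy that comes to 32.0 kcal/mol. For the way back, adding dihydrogen to the diene, there is a reverse barrier of 35.6 kcal/mol above the separate products.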